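Can you take me through what happens when this bridged lactone gives up carbon dioxide, and how high the barrier is?

Look at the drawing: `COC(=O)[C:7]1=[CH:9][C@@H:2]2[C:6](=O)[O:3][C@H:11]1[C:1](SC)=[C:4]2C>>COC(=O)[c:7]1[cH:9][cH:2][c:4](C)[c:1](SC)[cH:11]1.O=[C:6]=[O:3]`. C2 and C11 are the two bridgehead carbons, and each bears one hydrogen. C2 is bonded to the lactone carbonyl carbon C6, and C11 is bonded to the lactone oxygen O3. Next to C2 stands C4, which carries a methyl group. Next to C11 stands C1, which carries a methylthio group and is double-bonded to C4. C11 is also bonded to C7, which carries the ester group and is double-bonded to C9, and C9 bears a hydrogen and is bonded to C2. As drawn, from left to right, this step is a retro-Diels-Alder loss of carbon dioxide from the bicyclic adduct of a 2-pyrone and an alkyne.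

Two bonds break: C2-C6 and C11-O3. C6 and O3, with the carbonyl oxygen on C6, become carbon dioxide, in which O3-C6 rises to a double bond. The six carbons C7, C9, C2, C4, C1 and C11 make up the new benzene ring of the product, where the bridgehead carbons C2 and C11 are now plain ring carbons with one hydrogen each. C2-C9, C2-C4, C7-C11 and C11-C1, each single in the adduct, gain double-bond character. C9-C7 and C4-C1, each double in the adduct, become bonds of the benzene ring.

In this class one molecule passes through the saddle point; its barriers here are measured from the reactant at its lowest located minimum, at B3LYP-D3(BJ)/def2-SVP, gas phase, on that level's own geometries and harmonic frequencies. The zero-point energy is the vibrational energy left at absolute zero; the saddle point's share less the starting point's is added to the electronic barrier. This step's barrier is 15.9 kcal/mol in electronic energy and 13.9 kcal/mol with zero-point energy: a correction of -2.0 kcal/mol. Four in five of 356 counted steps of the class show a correction from -1.9 kcal/mol to -1.5 kcal/mol, median -1.7 kcal/mol; this step's correction lies under that range. To estimate a further step of this class, take 1.7 kcal/mol off its electronic barrier and expect to be within 0.2 kcal/mol, as for at least four in five counted steps. Here: 15.9 kcal/mol less 1.7 kcal/mol leaves 14.2 kcal/mol, against 13.9 kcal/mol computed: 0.3 kcal/mol apart, outside the margin.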